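Here is the step as drawn: `C[N@+:2]1(C#N)[CH-:4][C@H:6]1C(N)=O>>C[N:2](C#N)/[CH:4]=[CH:6]\C(N)=O`. The steps of one class all share one pattern of changing bonds between the same elements; in this step a carbon-nitrogen bond breaks and a carbon-carbon single bond becomes a double bond; the members are steps that start from one molecule, taken from a public data set and computed anew. The class takes in which changing bonds share an atom and leaves out all else in a structure; in size the members go up to 10 non-hydrogen atoms.

The bond that has to break is N2-C6, and C4-C6 rises to a double bond. The starting material `C[N@+:2]1(C#N)[CH-:4][C@H:6]1C(N)=O` is built around a three-membered ring of N2, C4 and C6. It carries two formal charges on neighbouring ring atoms: a positive one on N2 and a negative one on C4, and the molecule as a whole is neutral. N2 has four bonds, to the two ring carbons, to a methyl group and to a cyano group, which is attached through its carbon. C4 bears one hydrogen along with its negative charge. C6 bears one hydrogen and an unsubstituted amide group, attached through the amide carbon. N2 and C6 are both drawn as stereocentres. The product `C[N:2](C#N)/[CH:4]=[CH:6]\C(N)=O` is an open chain with no formal charges. What is new in it is the double bond between C4 and C6, each of these carbons bearing one hydrogen; N2 is now a neutral nitrogen with three bonds, attached to C4, and the amide group on C6 is drawn cis to N2 across the double bond.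

Electronic energies in the gas phase, barriers from the minimum at the reactant end of the path; both levels on geometries from B3LYP-D3(BJ)/def2-SVP. 14.9 kcal/mol at B3LYP/def2-SVP, 15.2 kcal/mol at B3LYP-D3(BJ)/def2-SVP: this step's barrier moves by +0.3 kcal/mol between the two. For that change the class's median is +0.2 kcal/mol over 87 steps computed alike; eight of ten lie between -0.1 kcal/mol and +0.5 kcal/mol; this step lies inside that span. The class's median move is small, +0.2 kcal/mol, so it is the allowance that counts; for a next step of this class computed alike, add the class's median to its barrier at B3LYP/def2-SVP and allow 0.3 kcal/mol either way for the barrier at B3LYP-D3(BJ)/def2-SVP: eight of ten or more of the counted steps lay inside. Taken as it is, this step's barrier at B3LYP/def2-SVP misses the one at B3LYP-D3(BJ)/def2-SVP by 0.3 kcal/mol; with the median added the sum reads 15.1 kcal/mol and misses by 0.1 kcal/mol: within the allowance. This step is one of the 87 steps counted.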